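`C=[C:4]1[O:5][C:8](=O)[C@:9]1(C)c1ccccn1>>C=[C:4]=[O:5].C[C:9](c1ccccn1)=[C:8]=O`

`C=[C:4]1[O:5][C:8](=O)[C@@:9]1(C)C(F)(F)F>>C=[C:4]=[O:5].C[C:9](C(F)(F)F)=[C:8]=O`

Each of the two reactions drawn here, read from left to right, is a [2+2] cycloreversion of a 4-alkylidene beta-lactone to two ketenes.

Same in both: each reactant is a four-membered lactone ring with an exocyclic methylene on one ring carbon. Going round the ring, C4 carries the methylene, O5 is the ring oxygen, C8 is the carbonyl carbon, and C9 is the quaternary carbon bonded to both C8 and C4. C9 carries a methyl group in both reactants. The bond changes are the same for the 2-pyridyl member and the trifluoromethyl member. No bond forms between separate atoms. C9-C4 breaks and C8-O5 breaks, which opens the ring into two fragments. In the same step, C9-C8 rises to a double bond and O5-C4 rises to a double bond.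

The one change is the group on C9. The 2-pyridyl member has a pyridine ring joined to C9 through the ring carbon next to the ring nitrogen; the trifluoromethyl member has a carbon bearing three fluorines there. Either way the group sits directly on a reacting atom, one that loses a ring bond.

Products: C4, O5 and the methylene make the parent ketene, identical for both members. C8 with its carbonyl oxygen and C9 with its methyl and varied group make the second ketene, which carries the 2-pyridyl group in the 2-pyridyl member and the trifluoromethyl group in the trifluoromethyl member.

Both members' barriers are counted from the reactant at its lowest located minimum; two barriers that lie 1.0 kcal/mol or less apart count as too close to call; the numbers compared are electronic energies in the gas phase; both levels are asked on one set of geometries, optimised at B3LYP-D3(BJ)/def2-SVP.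

The 2-pyridyl member's barrier stands at 49.1 kcal/mol and the trifluoromethyl member's at 54.1 kcal/mol at M06-2X/def2-TZVP; the 2-pyridyl member's is the lower by 5.0 kcal/mol.

The barriers at ωB97M-V/def2-TZVP are 50.2 kcal/mol for the 2-pyridyl member and 54.6 kcal/mol for the trifluoromethyl member; the gap is 4.4 kcal/mol, and the lower barrier is the 2-pyridyl member's.

The 2-pyridyl member's barrier moves by +1.1 kcal/mol from M06-2X/def2-TZVP to ωB97M-V/def2-TZVP, the trifluoromethyl member's by +0.5 kcal/mol; taken as the trifluoromethyl member's barrier less the 2-pyridyl member's, the gap is +5.0 kcal/mol at M06-2X/def2-TZVP and +4.4 kcal/mol at ωB97M-V/def2-TZVP, a move of 0.6 kcal/mol.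

Taking the counted pairs of the class together, 39 pairs of 40 reactions, a single barrier moves by a median of 0.5 kcal/mol, the gap of a pair by a median of 0.2 kcal/mol, signs left aside; eight of ten gaps keep within 0.4 kcal/mol; of the 26 pairs whose gap is called at M06-2X/def2-TZVP, the order is kept at ωB97M-V/def2-TZVP by 23, turned round by none and too close to call for 3; this pair is one of those counted.

With a further pair of the class in view, the gap at ωB97M-V/def2-TZVP is usually found within 0.4 kcal/mol of the gap at M06-2X/def2-TZVP; the barriers themselves move at least twice as far: 0.5 kcal/mol in the median against 0.2 kcal/mol; what is counted is how the change of level carries through a pair, not the error of either level.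

This pair's gap moves by 0.6 kcal/mol, beyond the 0.4 kcal/mol that eight of ten keep; the pair's order holds: the 2-pyridyl member has the lower barrier at M06-2X/def2-TZVP and at ωB97M-V/def2-TZVP.

How often such an estimate holds was counted on some computed cases of the class; for further cases it may hold less often.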